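`[N-:6]=[N+:7]=[O:5].Brc1ccc(C[C:8]#[CH:4])cc1`

Start with what sits on the reacting atoms. The alkyne carbon C4 carries only a hydrogen. Its neighbour C8 carries a methylene group, and that methylene leads to a ring with bromine at the far end. In the other partner, N7 stands in the middle, with O5 at one end and N6 at the other. Here is the reaction as drawn: `[N-:6]=[N+:7]=[O:5].Brc1ccc(C[C:8]#[CH:4])cc1>>Brc1ccc(C[c:8]2[o:5][n:7][n:6][cH:4]2)cc1`. O5-C8 forms and N6-C4 forms, and the product has a five-membered ring. As drawn, from left to right, this step is a 1,3-dipolar cycloaddition of nitrous oxide to an alkyne.

What would you expect from the structures alone? The forecaster reasoned that nitrous oxide was a poor dipole. It expected weak orbital interactions with an unactivated alkyne, and it expected a large share of the cost to go into bending both partners. The forecaster judged the bromine too remote to matter. It therefore expected the barrier to stand above those of other common dipoles. For the reaction energy, the forecaster reasoned that trading two pi bonds for two new bonds should release energy. It expected the weak oxygen-nitrogen bond of the product to give some of that back, and it thought the loss of the stable nitrogen-nitrogen linkage would cost more, though that linkage is in fact not lost, only weakened. The forecaster concluded that the reaction would run only moderately downhill.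

So how high is the climb? Unless something else is named, barriers are counted from the separated molecules and given in electronic energy, in the gas phase, at ωB97M-V/def2-TZVP//B3LYP-D3(BJ)/def2-SVP. The calculation gives a barrier of 27.6 kcal/mol above the separated molecules, in electronic energy at ωB97M-V/def2-TZVP//B3LYP-D3(BJ)/def2-SVP in the gas phase. The blind forecast of 31.0 kcal/mol for the barrier in electronic energy above the separated molecules at ωB97M-V/def2-TZVP//B3LYP-D3(BJ)/def2-SVP in the gas phase proved 3.4 kcal/mol too high.

Is that the only number you could quote for this saddle point? Zero-point energy is the vibrational energy that a molecule keeps even at absolute zero. With that term in place you reach a barrier of 28.2 kcal/mol above the separated molecules, in electronic energy with zero-point energy at ωB97M-V/def2-TZVP//B3LYP-D3(BJ)/def2-SVP in the gas phase. Enthalpy brings a barrier of 27.6 kcal/mol above the separated molecules, in enthalpy at ωB97M-V/def2-TZVP//B3LYP-D3(BJ)/def2-SVP in the gas phase. Go on to free energy, and you meet a barrier of 38.8 kcal/mol above the separated molecules, in free energy (harmonic, 1 atm) at ωB97M-V/def2-TZVP//B3LYP-D3(BJ)/def2-SVP in the gas phase. Treat the low modes separately, and you have a barrier of 39.4 kcal/mol above the separated molecules, in free energy (low modes after Grimme, 1 atm) at ωB97M-V/def2-TZVP//B3LYP-D3(BJ)/def2-SVP in the gas phase. What about the standard state? The harmonic treatment then gives a barrier of 36.9 kcal/mol above the separated molecules, in free energy (harmonic, 1 M) at ωB97M-V/def2-TZVP//B3LYP-D3(BJ)/def2-SVP in the gas phase. The low-mode treatment gives a barrier of 37.5 kcal/mol above the separated molecules, in free energy (low modes after Grimme, 1 M) at ωB97M-V/def2-TZVP//B3LYP-D3(BJ)/def2-SVP in the gas phase.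

Now keep the structures and change the method. On the geometries optimised at B3LYP-D3(BJ)/def2-SVP, the saddle point's and those of the minima on both sides, the barrier in electronic energy above the separated molecules in the gas phase comes to 22.0 kcal/mol at B3LYP-D3(BJ)/def2-SVP, 23.6 kcal/mol at B3LYP/6-31G(d), 24.7 kcal/mol at PBE0-D3(BJ)/def2-TZVP, 26.6 kcal/mol at ωB97X-D/def2-SVP and 27.6 kcal/mol at ωB97M-V/def2-TZVP. Three shifts come out of that comparison. Set against B3LYP-D3(BJ)/def2-SVP, B3LYP/6-31G(d)//B3LYP-D3(BJ)/def2-SVP raises the barrier, counted from the separated molecules, by 1.6 kcal/mol; both barriers are in electronic energy in the gas phase. Next, set against B3LYP-D3(BJ)/def2-SVP, PBE0-D3(BJ)/def2-TZVP//B3LYP-D3(BJ)/def2-SVP raises the barrier, counted from the separated molecules, by 2.7 kcal/mol; both barriers are in electronic energy in the gas phase. Then, set against B3LYP-D3(BJ)/def2-SVP, ωB97X-D/def2-SVP//B3LYP-D3(BJ)/def2-SVP raises the barrier, counted from the separated molecules, by 4.6 kcal/mol; both barriers are in electronic energy in the gas phase.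

Where does the step lead? The path ends with a -44.9 kcal/mol reaction energy between the minima at the two ends of the path, in electronic energy at ωB97M-V/def2-TZVP//B3LYP-D3(BJ)/def2-SVP in the gas phase. The geometry's own method gives a -43.2 kcal/mol reaction energy between the minima at the two ends of the path, in electronic energy at B3LYP-D3(BJ)/def2-SVP in the gas phase. The calculation also has a -47.7 kcal/mol reaction energy between the separate, relaxed molecules of the two sides, in electronic energy at ωB97M-V/def2-TZVP//B3LYP-D3(BJ)/def2-SVP in the gas phase. The blind forecast of -22.0 kcal/mol for the reaction energy in electronic energy between the separate, relaxed molecules of the two sides at ωB97M-V/def2-TZVP//B3LYP-D3(BJ)/def2-SVP in the gas phase proved 25.7 kcal/mol too high.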